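Which groups sit on or next to the reacting atoms of `N#Cc1cccc([C:3]#[N+:9][O-:4])c1.COC(=O)[C:7]#[C:8]C(F)(F)F>>COC(=O)[c:7]1[o:4][n:9][c:3](-c2cccc(C#N)c2)[c:8]1C(F)(F)F`? The nitrile oxide `N#Cc1cccc([C:3]#[N+:9][O-:4])c1` has its carbon C3 attached to a benzene ring, and that ring bears a cyano group meta to C3. C3 is triply bonded to N9, which holds a formal positive charge, and N9 is bonded to O4, which holds a formal negative charge. The alkyne `COC(=O)[C:7]#[C:8]C(F)(F)F` has C7 and C8 joined by a triple bond. C7 bears a methyl ester group through its carbonyl carbon, and C8 bears a trifluoromethyl group. Neither alkyne carbon carries a hydrogen.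

The step drawn here, read from left to right, is a 1,3-dipolar cycloaddition of a nitrile oxide to an alkyne.

Which atoms meet? The two ends of the nitrile oxide, C3 and O4, meet the two alkyne carbons. C3 pairs with C8, the carbon with the trifluoromethyl group, and O4 pairs with C7, the carbon with the ester group.

Which bonds change? Two bonds form, C3-C8 and O4-C7. The triple bond C3-N9 drops to a double bond, and the triple bond C8-C7 drops to a double bond. At the saddle point, the reacting atoms C3, N9, O4, C7 and C8 form a ring of five atoms. Outside the reacting atoms, the cyano group and the ester carbonyl are drawn unchanged on both sides.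

What is new in `COC(=O)[c:7]1[o:4][n:9][c:3](-c2cccc(C#N)c2)[c:8]1C(F)(F)F`? It has a five-membered isoxazole ring, closed by the two new bonds, and the formal charges of the nitrile oxide are gone. The cyanophenyl, trifluoromethyl and ester groups remain on C3, C8 and C7 as substituents of that ring.

On geometries from B3LYP-D3(BJ)/def2-SVP throughout: electronic energies in the gas phase, with barriers from the separated molecules.

This step's barrier reads 13.2 kcal/mol at M06-2X/def2-TZVP and 9.4 kcal/mol at ωB97M-V/def2-TZVP, a move by -3.8 kcal/mol. The class's own record, 111 steps computed alike: a median move of -2.9 kcal/mol, eight of ten from -3.8 kcal/mol to -1.5 kcal/mol: this step lies at the lower edge of that span. In eight of ten or more of these steps the class's median, added to the barrier at M06-2X/def2-TZVP, gave the barrier at ωB97M-V/def2-TZVP to within 1.4 kcal/mol: on a next step of the class computed alike allow for that much. For this step the sum is 10.3 kcal/mol and the barrier at ωB97M-V/def2-TZVP 9.4 kcal/mol: 0.9 kcal/mol apart, within the allowance; taken as it is, the barrier at M06-2X/def2-TZVP misses that at ωB97M-V/def2-TZVP by 3.8 kcal/mol; this step is one of the 111 steps counted.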